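Question: for the step `c1csc([C:7]#[N+:2][O-:1])c1.O=C/[CH:5]=[CH:8]/C(F)(F)F>>O=C[C@@H:5]1[C:7](c2cccs2)=[N:2][O:1][C@H:8]1C(F)(F)F`, how high is the barrier, and what does it come to at other levels of theory when the structures stay as they are?

At the saddle point the reacting atoms form a ring of five atoms: O1, N2, C7, C5 and C8. The step drawn here, read from left to right, is a 1,3-dipolar cycloaddition of a nitrile oxide to an alkene. In the drawing, C7 carries the thiophene ring and is bonded to N2, and N2 is bonded to O1; N2 bears the positive formal charge and O1 the negative one. In the other molecule, C5 carries the carbonyl group, C8 carries the trifluoromethyl group, and C5-C8 is a double bond. Two bonds form: C7-C5 and O1-C8. C5-C8 drops to a single bond, and C7-N2 is drawn triple on the left and double on the right.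

The saddle point and the minima on both sides were optimised at B3LYP-D3(BJ)/def2-SVP in gas phase. The saddle point is s-trans: the carbonyl group on C5 has its oxygen on the side of its bond to C5 away from the double bond C5-C8. Every other level in this answer is a single-point energy on those structures.

How high is the saddle point at the level of the geometry? How much energy does closing the ring release? And what does each other level give for these same structures?

Unless something else is named, an energy here is an electronic energy at B3LYP-D3(BJ)/def2-SVP in the gas phase and a barrier is counted from the separated molecules. For the saddle point the calculation gives a 3.8 kcal/mol barrier at B3LYP-D3(BJ)/def2-SVP in the gas phase, in electronic energy, above the separated molecules. The whole step comes to a -41.1 kcal/mol reaction energy at B3LYP-D3(BJ)/def2-SVP in the gas phase, in electronic energy, between the separate, relaxed molecules of the two sides.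

Next comes ωB97X-D/def2-SVP, which shares its basis set with the level of the geometry. The same saddle point now carries a 7.8 kcal/mol barrier at ωB97X-D/def2-SVP//B3LYP-D3(BJ)/def2-SVP in the gas phase, in electronic energy, above the separated molecules. In electronic energy in the gas phase, the change from B3LYP-D3(BJ)/def2-SVP to ωB97X-D/def2-SVP//B3LYP-D3(BJ)/def2-SVP raises the barrier, counted from the separated molecules, by 4.0 kcal/mol. For the whole step the calculation finds a -48.0 kcal/mol reaction energy at ωB97X-D/def2-SVP//B3LYP-D3(BJ)/def2-SVP in the gas phase, in electronic energy, between the separate, relaxed molecules of the two sides.

The basis set changes now, and the functional stays: ωB97X-D/def2-TZVP is the third level. The saddle point stands at an 11.9 kcal/mol barrier at ωB97X-D/def2-TZVP//B3LYP-D3(BJ)/def2-SVP in the gas phase, in electronic energy, above the separated molecules. In electronic energy in the gas phase, the change from B3LYP-D3(BJ)/def2-SVP to ωB97X-D/def2-TZVP//B3LYP-D3(BJ)/def2-SVP raises the barrier, counted from the separated molecules, by 8.1 kcal/mol. The whole step amounts to a -42.9 kcal/mol reaction energy at ωB97X-D/def2-TZVP//B3LYP-D3(BJ)/def2-SVP in the gas phase, in electronic energy, between the separate, relaxed molecules of the two sides.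

One further basis set remains with that functional, in ωB97X-D/6-311+G(d,p). Here the saddle point has a 9.9 kcal/mol barrier at ωB97X-D/6-311+G(d,p)//B3LYP-D3(BJ)/def2-SVP in the gas phase, in electronic energy, above the separated molecules. In electronic energy in the gas phase, the change from B3LYP-D3(BJ)/def2-SVP to ωB97X-D/6-311+G(d,p)//B3LYP-D3(BJ)/def2-SVP raises the barrier, counted from the separated molecules, by 6.1 kcal/mol. The whole step closes the list of levels with a -44.6 kcal/mol reaction energy at ωB97X-D/6-311+G(d,p)//B3LYP-D3(BJ)/def2-SVP in the gas phase, in electronic energy, between the separate, relaxed molecules of the two sides.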